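A: The reactant `[O:10]=[C:7]1[O:5][C:6](c2ccc(Cl)cc2)=[C:4](Cl)[C:9]1=[O:8]` is built on a five-membered ring. C6 carries a chlorophenyl group and is bonded to O5 on one side and to C4 on the other. C4 carries a chlorine, and a double bond joins it to C6.

B: And the other side of the ring?

A: C9 is bonded to C4 and carries O8 as a carbonyl oxygen. C7 carries O10 as a second carbonyl oxygen and sits between C9 and O5, so the ring closes through O5 back to C6.

B: Which atoms does C7 touch, then?

A: Three: C9, O5 and O10. Drawn in full, the step runs `Clc1ccc([C:6]2=[C:4](Cl)[C:9](=[O:8])[C:7](=[O:10])[O:5]2)cc1>>[O+:10]#[C-:7].Clc1ccc([C:6](=[O:5])[C:4](Cl)=[C:9]=[O:8])cc1`. As drawn, from left to right, this step is a loss of carbon monoxide from a furan-2,3-dione to an alpha-oxoketene.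

B: Which bonds have to go?

A: Two bonds break, O5-C7 and C7-C9, and C7 leaves with O10 as `[C-]#[O+]`. The remaining atoms make up `[O:8]=[C:9]=[C:4](Cl)[C:6](=[O:5])c1ccc(Cl)cc1`. There C6 carries the chlorophenyl group and O5, C4 carries the chlorine and sits between C6 and C9, and C9 carries O8. O5-C6 rises to a double bond. C9-C4 rises to a double bond. C4-C6 drops to a single bond. C7-O10 rises to a triple bond.

B: What did the forecaster make of the two bonds at C7?

A: The forecaster reasoned that a bond between two carbonyl carbons would be weak. It reasoned that cleaving C7-C9 would lead directly to the ketene. The forecaster thought that O5-C7 would have partial double-bond character. It pictured that bond keeping the departing fragment tethered.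

B: What sequence would that give?

A: C7-C9 should be largely broken at the saddle point, while O5-C7 should be only beginning to stretch. The forecaster concluded that O5-C7 would break in a second stage behind the saddle point.

B: And the place and the height of that saddle point?

A: The forecaster judged that the transition state would be central. It pictured a geometry midway between reactant and product. The forecaster thought that the aryl group and the chlorine would stabilise the developing ketene and lower the barrier. It assumed that such a ring would lose carbon monoxide on moderate heating, and it guessed a barrier from that.

B: Then let us walk the path.

A: Unless something else is named, an energy here is an electronic energy at B3LYP-D3(BJ)/def2-SVP in the gas phase, and a barrier is counted from the minimum at the reactant end of the path. By bond order is meant the Wiberg bond order in the IAO basis, by charge the IAO charge. The things to watch are the two bonds at C7, each with its length and its bond order.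

B: Where do they stand at the start of the stretch?

A: 1% into the stretch of the path in which the bonds change, the electronic energy at B3LYP-D3(BJ)/def2-SVP in the gas phase stands at 7.7 kcal/mol above the minimum at the reactant end of the path; O5-C7 is 1.46 Å long (bond order 0.90), C7-C9 is 1.61 Å long (0.84).

B: Where does the saddle point come, and what do those two bonds look like there?

A: The transition state comes at 55% of the stretch of the path in which the bonds change. 55% into the stretch of the path in which the bonds change, the electronic energy at B3LYP-D3(BJ)/def2-SVP in the gas phase stands at 35.3 kcal/mol above the minimum at the reactant end of the path; O5-C7 is 2.16 Å long (bond order 0.19), C7-C9 is 2.15 Å long (0.30).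

B: How high is that saddle point at each of the two levels?

A: The climb comes out as a barrier of 35.3 kcal/mol in electronic energy above the minimum at the reactant end of the path at B3LYP-D3(BJ)/def2-SVP in the gas phase. Beside it the calculation has a barrier of 32.9 kcal/mol in electronic energy above the minimum at the reactant end of the path at ωB97M-V/def2-TZVP//B3LYP-D3(BJ)/def2-SVP in the gas phase. On the height, the blind forecast of 28.0 kcal/mol for the barrier in electronic energy above the minimum at the reactant end of the path at B3LYP-D3(BJ)/def2-SVP in the gas phase lies 7.3 kcal/mol under the calculated value. The blind forecast that the transition state would be central does not hold: judged by how far the bond changes have come, the transition state is late.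

B: Do the two bonds change together or one after the other?

A: Take each bond in turn. O5-C7 reaches half of its change at 25% of the stretch of the path in which the bonds change, and C7-C9 reaches half of its change at 44% of that stretch. O5-C7 is further along than C7-C9 at the transition state. As for the sequence, the blind forecast that C7-C9 would change before O5-C7 along the path does not hold: along the path C7-C9 lags behind O5-C7. The forecast that the path would run in two stages does not hold: the path has a single stage.

B: What is there to see on the far side of the saddle point?

A: The same two bonds again. 98% into the stretch of the path in which the bonds change, the electronic energy at B3LYP-D3(BJ)/def2-SVP in the gas phase stands at 31.6 kcal/mol above the minimum at the reactant end of the path; O5-C7 is 2.49 Å long (bond order 0.07), C7-C9 is 2.68 Å long (0.05). The point at 98% of that stretch is not the path's end: its energy stands 5.7 kcal/mol above the minimum at the product end of the path. The calculation finds a reaction energy of 25.9 kcal/mol in electronic energy between the minima at the two ends of the path at B3LYP-D3(BJ)/def2-SVP in the gas phase. This step's reaction energy is better taken from ωB97M-V/def2-TZVP, which on the same geometries gives +18.3 kcal/mol.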